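`CC(=O)[CH:5]=[N+:4]=[N-:2].COC(=O)[C:3]#[C:7]C(F)(F)F`

How far along its path does the saddle point of this step lie, and where does that stand among steps of its kind?

Let us start with the ring of atoms in which the bonds change: at the saddle point it holds five atoms, C5, N4, N2, C3 and C7, and the reaction as drawn is `CC(=O)[CH:5]=[N+:4]=[N-:2].COC(=O)[C:3]#[C:7]C(F)(F)F>>COC(=O)[C:3]1=[C:7](C(F)(F)F)[C@H:5](C(C)=O)[N:4]=[N:2]1`.

As drawn, from left to right, this step is a 1,3-dipolar cycloaddition of a diazo compound to an alkyne.

Now take the two molecules one at a time. The diazo compound `CC(=O)[CH:5]=[N+:4]=[N-:2]` brings a chain of three reacting atoms. C5, at one end of the chain, carries one hydrogen and an acetyl group. N4, in the middle, has a formal positive charge. N2, at the other end, has a formal negative charge and bears no group at all. The alkyne `COC(=O)[C:3]#[C:7]C(F)(F)F` brings the remaining two reacting atoms, C3 and C7, joined by a triple bond. C3 bears a methyl ester group, and C7 bears a trifluoromethyl group.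

Which ends meet? The product `COC(=O)[C:3]1=[C:7](C(F)(F)F)[C@H:5](C(C)=O)[N:4]=[N:2]1` tells us. The new bond C5-C7 joins the carbon end of the diazo compound to the alkyne carbon that bears the trifluoromethyl group. The new bond N2-C3 joins the terminal nitrogen to the alkyne carbon that bears the ester group. These are the two bonds that form, and no bond breaks as drawn. Within the reacting atoms, C5-N4 drops to a single bond, and C7-C3 drops to a double bond.

Look at the product once more, atom by atom. C5 now has four single bonds, to its hydrogen, to the acetyl carbon, to N4 and to C7, and it is drawn as a stereocentre. The acetyl group on C5 and the trifluoromethyl group on C7 stand on neighbouring atoms, and the ester group stands on C3, which is bonded to N2. N4 and N2 still bear no group, and their formal charges are gone in the drawn product.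

How far have C5-C7 and N2-C3 come at the saddle point, on the path followed from there down to both ends?

At B3LYP-D3(BJ)/def2-SVP in the gas phase: electronic energies, counted from the complex of the two partners; a bond's progress is the share made of its change in Wiberg bond order between the path's two ends.

This step's barrier is 15.1 kcal/mol and its reaction energy -41.6 kcal/mol.

The saddle point has C5-C7 at 2.14 Å (bond order 0.35) and N2-C3 at 2.38 Å (bond order 0.22).

The 233 steps of its class, computed alike, have a median of 27% for how far the two forming bonds have come at the saddle point, and eight of ten lie between 23% and 30%; here it is 27% on the mean: this step lies inside that span.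

Cut in two at their median reaction energy, -44.0 kcal/mol, these steps part so: the more downhill half has its saddle points at a median of 25%, the other half at 28%: in this class the bonds have come less far at the saddle points of the more downhill steps; this step is of the less downhill half.

Its class beside two others computed alike, in the order of their median reaction energies; each gives that median and the median of how far the bonds have come at the saddle points: this step's own class, 233 steps: -44.0 kcal/mol, 27%; 53 steps of the kind a [2+2] cycloaddition of a ketene with an alkene to a cyclobutanone: -28.4 kcal/mol, 41%; 34 steps of the kind a Nazarov cyclisation: -2.8 kcal/mol, 45%.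

Eight of ten or more of the steps of this step's class keep within 4 points of its median; allow for as much on a next step of the class; less far the more downhill that next step is.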